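The bonds to be made and broken can be read from the atom labels of the drawn reaction, `COC(=O)C[c:6]1[n:2][s:8][c:3](=O)[o:5]1>>COC(=O)C[C:6]#[N+:2][S-:8].O=[C:3]=[O:5]`. The step drawn here, read from left to right, is a loss of carbon dioxide from a 1,3,4-oxathiazol-2-one to a nitrile sulfide. The reactant `COC(=O)C[c:6]1[n:2][s:8][c:3](=O)[o:5]1` is a five-membered ring, closed through C6, N2, S8, C3 and O5 in that sequence. C3 is a carbonyl carbon: besides its ring neighbours S8 and O5, it carries a doubly bonded oxygen outside the ring. C6 lies between N2 and O5 and carries the ring's one carbon substituent, a methylene group that links it to a methyl ester. Two bonds break, C6-O5 and S8-C3, and the ring is cut into two fragments. No new bond joins a pair of atoms that were unbonded in the reactant. One fragment, made up of C3, O5 and the carbonyl oxygen, is carbon dioxide, `O=[C:3]=[O:5]`, and in it C3-O5 rises to a double bond. The other fragment is the open-chain molecule `COC(=O)C[C:6]#[N+:2][S-:8]`. In it, C6 is joined to N2 by a triple bond, and the methylene carbon is the one other neighbour of C6. N2 bears a formal positive charge, and S8, bonded to N2 alone, bears a formal negative charge. The geometries come from B3LYP-D3(BJ)/def2-SVP and stay the same at both levels; all energies are electronic energies in the gas phase; each reaction energy is taken between the separate, relaxed molecules of the two sides. At B3LYP-D3(BJ)/def2-SVP this step's reaction energy is 16.6 kcal/mol; at B3LYP-D3(BJ)/def2-TZVP it is 14.0 kcal/mol, a shift of -2.6 kcal/mol. Within the class, over 261 counted steps, the same change of level shifts the reaction energy by -2.9 kcal/mol in the median, by -3.2 kcal/mol to -2.2 kcal/mol in eight of ten; this step, one of those counted, lies inside that span. On a further step of the class, the reaction energy at B3LYP-D3(BJ)/def2-TZVP is estimated as the one at B3LYP-D3(BJ)/def2-SVP less 2.9 kcal/mol, give or take 0.7 kcal/mol, as far as that span reaches from the median; the margin tells how well the one level can stand in for the other in this class, not how accurate either is. This step by the rule: 16.6 kcal/mol less 2.9 kcal/mol comes to 13.7 kcal/mol, against 14.0 kcal/mol at B3LYP-D3(BJ)/def2-TZVP; the difference, 0.3 kcal/mol, is inside the margin.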